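`c1cc([C:9]#[N+:10][CH-:5][C:1]2=[C:6]([CH3:2])CCC2)co1`

A: The bonds to name are H2-C2 and H2-C9, in `c1cc([C:9]#[N+:10][CH-:5][C:1]2=[C:6]([CH3:2])CCC2)co1>>c1cc(/[CH:9]=[N:10]/[CH:5]=[C:1]2/CCC[C:6]2=[CH2:2])co1`. H2-C2 breaks and H2-C9 forms.

B: Where do those atoms sit?

A: The reactant carries a five-membered carbon ring and a furan ring. C2 is the methyl carbon on C6, and C9 bears the furan ring. H2 travels between C2 and C9.

B: What class of step is this?

A: As drawn, from left to right, this step is a [1,6] shift of hydrogen from a methyl group, cis to the dipole on the far carbon of the vinyl group, to the nitrile carbon of a C-vinyl nitrile ylide, giving a 2-azatriene.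

B: What else has to change in the drawing?

A: C2-C6 rises to a double bond, C1-C5 rises to a double bond, C6-C1 drops to a single bond, and C9-N10 drops from a triple to a double bond.

B: Then the questions are open. How high is the saddle point for this move of H2? From where do we count it? How far does the number move with the level? And where does the step end in energy?

A: For all of these, the level is ωB97M-V/def2-TZVP//B3LYP-D3(BJ)/def2-SVP in the gas phase, the energies are given in electronic energy and a barrier is counted from the reactant at its lowest located minimum, unless something else is named. The calculation finds a 16.9 kcal/mol barrier in electronic energy above the reactant at its lowest located minimum at ωB97M-V/def2-TZVP//B3LYP-D3(BJ)/def2-SVP in the gas phase.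

B: And counted from the end of the path itself?

A: That starting point yields a 16.8 kcal/mol barrier in electronic energy above the minimum at the reactant end of the path at ωB97M-V/def2-TZVP//B3LYP-D3(BJ)/def2-SVP in the gas phase.

B: What do other levels give on the same geometries?

A: Side by side, one set of structures, the saddle point and the minima on both sides as optimised at B3LYP-D3(BJ)/def2-SVP, gives a barrier in electronic energy above the reactant at its lowest located minimum in the gas phase of 14.0 kcal/mol at B3LYP-D3(BJ)/def2-SVP, 15.2 kcal/mol at B3LYP-D3(BJ)/def2-TZVP, 16.4 kcal/mol at M06-2X/6-31G(d), 13.5 kcal/mol at PBE0-D3(BJ)/def2-TZVP and 16.9 kcal/mol at ωB97M-V/def2-TZVP.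

B: How does each one stand against the level of the geometry? Take the first.

A: In the first comparison, with B3LYP-D3(BJ)/def2-SVP as the reference, B3LYP-D3(BJ)/def2-TZVP//B3LYP-D3(BJ)/def2-SVP gives a barrier, counted from the reactant at its lowest located minimum, that is 1.2 kcal/mol higher, in electronic energy in the gas phase.

B: The next one?

A: Here, with B3LYP-D3(BJ)/def2-SVP as the reference, M06-2X/6-31G(d)//B3LYP-D3(BJ)/def2-SVP gives a barrier, counted from the reactant at its lowest located minimum, that is 2.4 kcal/mol higher, in electronic energy in the gas phase.

B: And the remaining one?

A: In that case, with B3LYP-D3(BJ)/def2-SVP as the reference, PBE0-D3(BJ)/def2-TZVP//B3LYP-D3(BJ)/def2-SVP moves the barrier, counted from the reactant at its lowest located minimum, by no more than 0.5 kcal/mol, in electronic energy in the gas phase: the two values count as about the same.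

B: Where does the step lead?

A: The step shows a -16.9 kcal/mol reaction energy in electronic energy between the minima at the two ends of the path at B3LYP-D3(BJ)/def2-SVP in the gas phase. It also shows a -22.2 kcal/mol reaction energy in electronic energy between the minima at the two ends of the path at ωB97M-V/def2-TZVP//B3LYP-D3(BJ)/def2-SVP in the gas phase.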